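`O=[C:6]1[CH2:3][C@H:7](c2ccc(Br)cc2)[CH2:4]1`

The bonds at stake are C3-C7, C4-C6, C3-C6 and C7-C4: which of them break, and which change, in `O=[C:6]1[CH2:3][C@H:7](c2ccc(Br)cc2)[CH2:4]1>>O=[C:6]=[CH2:3].Brc1ccc([CH:7]=[CH2:4])cc1`?

The step drawn here, read from left to right, is a [2+2] cycloreversion of a cyclobutanone to a ketene and an alkene.

What stands on the left? The reactant is `O=C1CC(c2ccc(Br)cc2)C1`, a cyclobutanone: a four-membered carbon ring with a ketone group and a para-bromophenyl group as its one substituent.

How are its atoms joined? C6 is the carbonyl carbon, bonded to C3 and to C4. C3 and C4 are methylene carbons, and each of them is also bonded to C7. C7 carries one hydrogen and the para-bromophenyl group.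

What stands on the right? There are two separate molecules. The ketene `[CH2:3]=[C:6]=O` contains C6 and C3, with the oxygen on C6 and C3 as a methylene end. The alkene `[CH2:4]=[CH:7]c1ccc(Br)cc1` contains C7 and C4, with C4 as its methylene end.

Which bonds are gone, and which are new? C3-C7 breaks, and C4-C6 breaks, in the same step, and the ring is gone. Each new double bond joins two atoms that are neighbours in the ring. C3-C6 rises to a double bond in the ketene. C7-C4 rises to a double bond in the alkene.

The comparison is of electronic energies in the gas phase; each reaction energy is taken between the separate, relaxed molecules of the two sides; one set of geometries, optimised at B3LYP-D3(BJ)/def2-SVP, serves both levels.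

For this step the calculation gives a reaction energy of 21.8 kcal/mol at M06-2X/def2-TZVP and of 24.5 kcal/mol at ωB97M-V/def2-TZVP, a shift of +2.7 kcal/mol.

Within the class, over 53 counted steps, the shift has a median of +2.3 kcal/mol, eight of ten from +2.0 kcal/mol to +2.7 kcal/mol; among those counted, this step lies at the upper end of that span.

For a further step in this class, add 2.3 kcal/mol to the value at M06-2X/def2-TZVP, and the result estimates its reaction energy at ωB97M-V/def2-TZVP, give or take 0.4 kcal/mol, that span's farthest reach from its median; the margin is on the shift between the two levels alone, not on how accurate either level is.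

On this step: 21.8 kcal/mol plus 2.3 kcal/mol gives 24.1 kcal/mol, against 24.5 kcal/mol at ωB97M-V/def2-TZVP; the difference, 0.4 kcal/mol, is inside the margin.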